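Bonds to sort out in this step, `Fc1c([c:7]c(c(Br)c1F)N(C[CH:3]=[CH2:8])C(=O)c1c(Cl)cc(c(S(=O)(=O)N2CCOCC2)c1)Cl)F>>Fc1[c:7]2c(c(c(c1F)F)Br)N(C(=O)c1c(cc(c(c1)S(=O)(=O)N1CCOCC1)Cl)Cl)C[CH:3][CH2:8]2`: C8-C7 forms, and C8-C3 turns into a single bond. Nothing drawn here breaks outright. The change drawn is an attack of an aryl radical on an allyl group that makes a six-membered ring.

What sits at the reacting atoms? C7 is the ring carbon with the open valence in the reactant. Its neighbours are a carbon bearing fluorine and the carbon bearing nitrogen. Bromine stands on the other carbon next to that nitrogen-bearing carbon, and the ring carries three fluorines in all. C8 is the terminal methylene of the allyl group. C3 is its inner carbon, joined through a methylene to the amide nitrogen. That nitrogen also carries a carbonyl, and on the carbonyl sits a benzene ring with two chlorines and a sulfonyl group bearing a morpholine ring. In the product, C3 is the carbon with the open valence and C7 is bonded to C8.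

Open questions: how close are C8 and C7 at the saddle point, how much has C8-C3 stretched there, and how high does the barrier lie?

For the alkene, the computation finds a C8-C3 length of 1.32 Å at the reactant end of the path. The two carbons that join show C8-C7 of length 2.43 Å at the saddle point, beside C8-C3 measuring 1.34 Å in the transition structure. With the ring closed, the optimised structure shows C8-C7 of length 1.51 Å at the product end and C8-C3 measuring 1.49 Å at the end of the path.

Now the energies: the scale is gas-phase free energy (low modes after Grimme, 1 atm and 298 K), from the path's first minimum. OrbMol v2 (a neural network potential) gave both energies and geometries. For this ring closure the calculation returns a barrier of 3.2 kcal/mol. Overall the step has a reaction energy that comes to -39.8 kcal/mol from start to end of the path. One initial conformer underlies the barrier. The potential imitates ωB97M-V with def2-TZVPD.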